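Start from the drawing: `CC[C:3]1=[C:9](C(F)(F)F)[O:6][C:5](=[O:4])[C:7]1=[O:1]>>CC[C:3]([C:9](C(F)(F)F)=[O:6])=[C:7]=[O:1].[C-:5]#[O+:4]`. The left-hand species holds a five-membered ring. Going round it, the atoms are C3, C9, O6, C5 and C7. C3 carries the ethyl group and C9 carries the trifluoromethyl group, and these two carbons are joined by the ring's double bond. O6 is the ring oxygen, bonded to C9 on one side and to C5 on the other. C5 carries O4 as a carbonyl group, C7 carries O1 as a second one, and the two carbonyl carbons sit next to each other, joined by C5-C7. So C5 has three neighbours: O4, O6 and C7.

On the right stand two species. One is an open chain: C3 carries the ethyl group and C9 the trifluoromethyl group as before, C9 is now a carbonyl carbon with O6, and C3 is doubly bonded to C7, which keeps O1. The other is carbon monoxide, C5 and O4, drawn with a formal minus on C5 and a formal plus on O4.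

Reading across, O6-C5 breaks and C5-C7 breaks. O6-C9 rises to a double bond, C7-C3 rises to a double bond, and C3-C9 drops to a single bond. C5-O4 is drawn double on the left and triple on the right. Each pair of atoms bonded on the right is already bonded on the left.

The step drawn here, read from left to right, is a loss of carbon monoxide from a furan-2,3-dione to an alpha-oxoketene.

So two bonds at one carbon have to go. Where along the path does the transition state lie? How high is it? Do O6-C5 and C5-C7 break together, or one after the other?

Two conventions for these notes. Unless something else is named, an energy here is an electronic energy at B3LYP-D3(BJ)/def2-SVP in the gas phase, and a barrier is counted from the minimum at the reactant end of the path. Also, by bond order is meant the Wiberg bond order in the IAO basis.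

Now follow the path, looking at C5 and the two bonds that tie it into the ring. 25% into the stretch of the path in which the bonds change, the electronic energy at B3LYP-D3(BJ)/def2-SVP in the gas phase stands at 21.4 kcal/mol above the minimum at the reactant end of the path; O6-C5 is 1.85 Å long (bond order 0.46), C5-C7 is 1.73 Å long (0.72).

Next, the saddle point. The transition state lies at 49% of the stretch of the path in which the bonds change, and judged by how far the bond changes have come, the transition state is late. For its height, the calculation gives a barrier in electronic energy above the minimum at the reactant end of the path at B3LYP-D3(BJ)/def2-SVP in the gas phase that comes to 28.4 kcal/mol. Right beside it stands a barrier in electronic energy above the minimum at the reactant end of the path at ωB97M-V/def2-TZVP//B3LYP-D3(BJ)/def2-SVP in the gas phase that comes to 28.6 kcal/mol.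

Then the sequence of the two breaking bonds at C5. Along the path the bonds change in one stage, and along the path O6-C5 changes before C5-C7. At the saddle point itself, O6-C5 is further along than C5-C7 at the transition state. Progress along the stretch puts a place on each bond: O6-C5 reaches half of its change at 23% of the stretch of the path in which the bonds change, and C5-C7 reaches half of its change at 45% of that stretch.

Now the same two bonds on the other side of the saddle point, with C5 and O4 moving off from the ring atoms. 99% into the stretch of the path in which the bonds change, the electronic energy at B3LYP-D3(BJ)/def2-SVP in the gas phase stands at 23.6 kcal/mol above the minimum at the reactant end of the path; O6-C5 is 2.52 Å long (bond order 0.06), C5-C7 is 2.68 Å long (0.05). The point at 99% of that stretch is not the path's end: its energy stands 6.0 kcal/mol above the minimum at the product end of the path. The calculation gives a reaction energy in electronic energy between the minima at the two ends of the path at B3LYP-D3(BJ)/def2-SVP in the gas phase that comes to 17.6 kcal/mol.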